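For the step `CC(=O)[N:5]=[S@@:6](C#N)[CH2:7][C:8](C)=[CH2:3]>>CC(=O)[N:5]([CH2:3][C:8](C)=[CH2:7])[S:6]C#N`, how high is the barrier, where does this step stand among the steps of its class, and what carries over to a next step of that class? N5 carries an acetyl group and is drawn doubly bonded to S6. S6 carries a cyano group and the methylene carbon C7, and the drawing gives it a defined configuration. C7 is joined to C8, which bears a methyl group and is drawn doubly bonded to the terminal methylene carbon C3. The step drawn here, read from left to right, is a [2,3] rearrangement of an allyl sulfilimine to an N-allyl sulfenamide. C7-S6 breaks and C3-N5 forms, so the allyl chain is attached through its other end. C3-C8 drops to a single bond, and C8-C7 rises to a double bond. The nitrogen-sulfur bond, drawn double in the reactant, is drawn single in the product. The new bond in the product gives N5 three substituents: the acetyl group, S6 and C3. S6 now bears N5 and the cyano group, and C7 is the methylene end of the alkene. On geometries from B3LYP-D3(BJ)/def2-SVP throughout: electronic energies in the gas phase, with barriers from the reactant at its lowest located minimum. 17.0 kcal/mol at M06-2X/def2-TZVP, 18.7 kcal/mol at ωB97M-V/def2-TZVP: this step's barrier moves by +1.7 kcal/mol between the two. The moves of 70 steps computed alike in its class have the median +1.3 kcal/mol; between +0.8 kcal/mol and +1.7 kcal/mol fall eight of ten moves: this step lies at the upper edge of that span. What carries over to a next step computed alike is the barrier at M06-2X/def2-TZVP plus the class's median, with an allowance of 0.5 kcal/mol, as an estimate of the barrier at ωB97M-V/def2-TZVP: of the steps counted, eight of ten or more bear that out. 1.7 kcal/mol is this step's miss with nothing added, 0.4 kcal/mol its miss with the median added (17.0 kcal/mol gives 18.3 kcal/mol, against 18.7 kcal/mol at ωB97M-V/def2-TZVP); the second is within the allowance. This step belongs to the 70 steps counted.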